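I look at what sits on the reacting atoms in `CC(=O)[CH:6]=[N+:3]=[N-:5].CC(C)[C:9]#[C:8]C>>CC(=O)[C@@H:6]1[N:3]=[N:5][C:8](C)=[C:9]1C(C)C`. C6 carries an acetyl group and one hydrogen. N3 links C6 to N5, and N5 is the end of the diazo unit. C9 carries an isopropyl group. C8 carries a methyl group. So the alkyne has an alkyl group on each end. Two bonds form: C6-C9 and N5-C8. C6-N3 drops to a single bond. The drawn product has a five-membered ring, and C6 keeps its hydrogen and its acetyl group there.

The step drawn here, read from left to right, is a 1,3-dipolar cycloaddition of a diazo compound to an alkyne.

At the saddle point the reacting atoms form a ring of five atoms, and this is the s-trans form at the acetyl carbonyl group.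

How high should the barrier be? The forecaster reasoned that the acetyl group would lower the frontier orbitals of the dipole. It reasoned that the diazo carbon would be less nucleophilic. The forecaster judged that the alkyl groups on the alkyne would give a mediocre match between the partners. Such a match should make for a barrier somewhat above that of a plain diazoalkane with an activated alkyne.

And the end of the step? The forecaster reasoned that an alkyne pi bond and the weak bonding of the dipole would give way to two new sigma bonds and a carbon-carbon double bond. It concluded that the step would release energy.

I turn to numbers now. Unless something else is named, barriers are counted from the separated molecules and given in electronic energy, in the gas phase, at ωB97M-V/def2-TZVP//B3LYP-D3(BJ)/def2-SVP. The calculation gives a barrier of 19.8 kcal/mol above the separated molecules, in electronic energy at ωB97M-V/def2-TZVP//B3LYP-D3(BJ)/def2-SVP in the gas phase. The blind forecast of 20.0 kcal/mol for the barrier in electronic energy above the separated molecules at ωB97M-V/def2-TZVP//B3LYP-D3(BJ)/def2-SVP in the gas phase was 0.2 kcal/mol too high, which counts as a hit.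

That is the bare electronic energy. With zero-point energy I reach a barrier of 20.9 kcal/mol above the separated molecules, in electronic energy with zero-point energy at ωB97M-V/def2-TZVP//B3LYP-D3(BJ)/def2-SVP in the gas phase. Enthalpy comes next, with a barrier of 20.4 kcal/mol above the separated molecules, in enthalpy at ωB97M-V/def2-TZVP//B3LYP-D3(BJ)/def2-SVP in the gas phase. Then I write down a barrier of 34.2 kcal/mol above the separated molecules, in free energy (harmonic, 1 atm) at ωB97M-V/def2-TZVP//B3LYP-D3(BJ)/def2-SVP in the gas phase. Changing the standard state, I have a barrier of 32.3 kcal/mol above the separated molecules, in free energy (harmonic, 1 M) at ωB97M-V/def2-TZVP//B3LYP-D3(BJ)/def2-SVP in the gas phase.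

The treatment of low modes after Grimme gives each vibration an entropy between that of a harmonic oscillator and that of a free rotor, the softer the vibration the closer to the rotor, while zero-point energy and enthalpy stay harmonic. That treatment leaves me with a barrier of 34.6 kcal/mol above the separated molecules, in free energy (low modes after Grimme, 1 atm) at ωB97M-V/def2-TZVP//B3LYP-D3(BJ)/def2-SVP in the gas phase. Its counterpart for the other standard state is a barrier of 32.7 kcal/mol above the separated molecules, in free energy (low modes after Grimme, 1 M) at ωB97M-V/def2-TZVP//B3LYP-D3(BJ)/def2-SVP in the gas phase.

Next I keep the geometries and change the level of theory. With the saddle point and the minima on both sides kept as optimised at B3LYP-D3(BJ)/def2-SVP, the barrier in electronic energy above the separated molecules in the gas phase comes to 15.5 kcal/mol at B3LYP-D3(BJ)/def2-SVP, 18.8 kcal/mol at B3LYP-D3(BJ)/def2-TZVP, 15.3 kcal/mol at PBE0-D3(BJ)/def2-SVP, 22.5 kcal/mol at ωB97X-D/def2-TZVP and 19.8 kcal/mol at ωB97M-V/def2-TZVP. I take each one against the geometry's own level. From B3LYP-D3(BJ)/def2-SVP to B3LYP-D3(BJ)/def2-TZVP//B3LYP-D3(BJ)/def2-SVP the barrier, counted from the separated molecules, rises by 3.3 kcal/mol; both barriers are in electronic energy in the gas phase. From B3LYP-D3(BJ)/def2-SVP to PBE0-D3(BJ)/def2-SVP//B3LYP-D3(BJ)/def2-SVP the barrier, counted from the separated molecules, moves by 0.2 kcal/mol: the two values count as about the same; both barriers are in electronic energy in the gas phase. From B3LYP-D3(BJ)/def2-SVP to ωB97X-D/def2-TZVP//B3LYP-D3(BJ)/def2-SVP the barrier, counted from the separated molecules, rises by 7.0 kcal/mol; both barriers are in electronic energy in the gas phase.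

Where does the step lead? The path closes on a -42.5 kcal/mol reaction energy between the minima at the two ends of the path, in electronic energy at ωB97M-V/def2-TZVP//B3LYP-D3(BJ)/def2-SVP in the gas phase. The geometry's own level has a -38.1 kcal/mol reaction energy between the minima at the two ends of the path, in electronic energy at B3LYP-D3(BJ)/def2-SVP in the gas phase. The calculation also holds a -49.4 kcal/mol reaction energy between the separate, relaxed molecules of the two sides, in electronic energy at ωB97M-V/def2-TZVP//B3LYP-D3(BJ)/def2-SVP in the gas phase. The blind forecast of -38.0 kcal/mol for the reaction energy in electronic energy between the separate, relaxed molecules of the two sides at ωB97M-V/def2-TZVP//B3LYP-D3(BJ)/def2-SVP in the gas phase was 11.4 kcal/mol too high.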